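The question is how high the barrier stands and what the transition state looks like when `CC(=O)O[C:3]1=[C:5](C)[O:10][C:2](=[O:1])[C:7]1=[O:4]` breaks up into `CC(=O)OC(=C=O)C(C)=O` and `[C-]#[O+]`.

On seeing these structures the forecaster thought of carbon monoxide leaving a five-membered ring in one motion. The ring atoms are C3, C5, O10, C2 and C7. C3 carries the acetate oxygen, C5 carries the methyl group, and C2 and C7 carry the carbonyl oxygens O1 and O4. C2 is bonded to O10 on one side and to C7 on the other, and both of these bonds break: O10-C2 and C2-C7. C2 leaves with O1 as carbon monoxide, and C2-O1 rises to a triple bond. In what remains, O10-C5 rises to a double bond, C3-C5 drops to a single bond, and C7-C3 rises to a double bond. The acetate group and the methyl group keep their places. The drawn product has no ring left: C3 ends bonded to the acetate oxygen, to C5 of an acetyl group and to C7.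

The answer takes up three items in turn: the barrier, the lengths of the two breaking bonds, and the position of the transition state.

The forecaster reasoned that the barrier would be set by the demand of breaking two strong sigma bonds at once. The forecaster reasoned that C2-C7 would stretch a long way at the transition state, because that bond joined two electron-poor carbons and its cleavage would create the ketene unit directly. O10-C2 should stretch only moderately, because it was thought to have partial ester character and its oxygen would only be starting to give electrons to the forming acetyl carbonyl. The forecaster concluded that the transition state would be central, with one bond well stretched, the other only partly stretched and the carbon monoxide fragment still in place.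

Now the calculation, item by item, beginning with the barrier. For the numbers that come, barriers are counted from the minimum at the reactant end of the path; unless something else is named they are given in electronic energy, in the gas phase, at ωB97M-V/def2-TZVP//B3LYP-D3(BJ)/def2-SVP. The calculation gives a 30.2 kcal/mol barrier in electronic energy above the minimum at the reactant end of the path at ωB97M-V/def2-TZVP//B3LYP-D3(BJ)/def2-SVP in the gas phase. The blind forecast of 36.0 kcal/mol for the barrier in electronic energy above the minimum at the reactant end of the path at ωB97M-V/def2-TZVP//B3LYP-D3(BJ)/def2-SVP in the gas phase lies 5.8 kcal/mol over the calculated value. Next comes a reaction energy of 17.7 kcal/mol in electronic energy between the minima at the two ends of the path at ωB97M-V/def2-TZVP//B3LYP-D3(BJ)/def2-SVP in the gas phase.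

The geometry of the climb is the second item. The path runs in one stage. On the oxygen side of C2 the structures along the path have O10-C2 measuring 1.39 Å at the reactant end of the path and O10-C2 measuring 2.20 Å at the transition state. The forecast of 1.75 Å for O10-C2 is 0.45 Å shorter than the calculated value. On its carbon side the calculation has C2-C7 measuring 1.56 Å at the reactant end of the path and C2-C7 measuring 2.19 Å at the transition state. The forecast of 2.15 Å for C2-C7 is 0.04 Å shorter than the calculated value and counts as a hit.

The third item needs a measure of bonding. Here the charges are IAO charges and the bond orders are of Wiberg's kind, in the IAO basis, at B3LYP-D3(BJ)/def2-SVP. The two breaking bonds show O10-C2 with a bond order of 0.18 at the transition state and C2-C7 with a bond order of 0.27. In the rest of the skeleton stand O10-C5 with a bond order of 1.66, C2-O1 with a bond order of 2.44 and C7-C3 with a bond order of 1.44. Beside them come C3-C5 with a bond order of 1.13 and C7-O4 with a bond order of 2.00.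

Then the atoms. The leaving carbon has 0.47 e on C2 at the reactant end of the path and 0.25 e on C2 at the transition state. The ring oxygen has -0.31 e on O10 at the reactant end of the path and -0.41 e on O10 at the transition state. The carbon it leaves behind has 0.28 e on C7 at the reactant end of the path and 0.43 e on C7 at the transition state.

What remains is how far the step has come at its summit. O10-C2 stands at 82% of its change in bond order, and C2-C7 stands at 69% of its change in bond order. Along the path C2-C7 lags behind O10-C2. On average the two breaking bonds stand at 75% of their change in bond order at the transition state. The blind forecast that the transition state would be central does not hold: the saddle point is late.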